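Each reacting atom in `C[N-:9][N+:5]#[C:3]C#N.COC(=O)[C:2]#[N:8]>>COC(=O)[c:2]1[n:9](C)[n:5][c:3](C#N)[n:8]1` can be placed by its neighbours. N9 bears a methyl group and the formal negative charge; N5, next to it, bears the formal positive charge and is triple-bonded to C3; C3 carries a cyano group. In the other molecule, C2 carries the methyl ester group and is triple-bonded to N8. The step drawn here, read from left to right, is a 1,3-dipolar cycloaddition of a nitrile imine to a cyano group. C3-N8 forms and N9-C2 forms, and C3-N5 and N8-C2, both triple as drawn, become bonds of the new ring. The product is a ring of five atoms, three of them nitrogen, with the ester group and a cyano group as substituents and a methyl group on one nitrogen.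

Questions arise from that drawing. How high is the saddle point between these two ends? Is that height a single number, or does it depend on the kind of energy quoted? And from which point is it counted: the two molecules apart, or the complex that they form?

Throughout, unless the sentence names something else, read every energy as electronic energy at ωB97M-V/def2-TZVP on geometries from B3LYP-D3(BJ)/def2-SVP in the gas phase and every barrier as measured from the separated molecules. The count begins with the bare electronic energy, where the calculation gives a 3.9 kcal/mol barrier at ωB97M-V/def2-TZVP//B3LYP-D3(BJ)/def2-SVP in the gas phase, in electronic energy, above the separated molecules. The next term is the zero-point energy, and with it the step has a 4.2 kcal/mol barrier at ωB97M-V/def2-TZVP//B3LYP-D3(BJ)/def2-SVP in the gas phase, in electronic energy with zero-point energy, above the separated molecules. Enthalpy is the next kind of energy, and here the computed step shows a 4.0 kcal/mol barrier at ωB97M-V/def2-TZVP//B3LYP-D3(BJ)/def2-SVP in the gas phase, in enthalpy, above the separated molecules. Free energy comes next, with a 16.1 kcal/mol barrier at ωB97M-V/def2-TZVP//B3LYP-D3(BJ)/def2-SVP in the gas phase, in free energy (harmonic, 1 atm), above the separated molecules. The low modes are a further choice, and their treatment yields a 17.1 kcal/mol barrier at ωB97M-V/def2-TZVP//B3LYP-D3(BJ)/def2-SVP in the gas phase, in free energy (low modes after Grimme, 1 atm), above the separated molecules.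

The standard state of a free energy for dissolved species is the reference concentration at which each species is taken to be present, in place of a reference gas pressure. On that footing the step has a 14.2 kcal/mol barrier at ωB97M-V/def2-TZVP//B3LYP-D3(BJ)/def2-SVP in the gas phase, in free energy (harmonic, 1 M), above the separated molecules. The same reference with the other treatment of the low modes gives a 15.3 kcal/mol barrier at ωB97M-V/def2-TZVP//B3LYP-D3(BJ)/def2-SVP in the gas phase, in free energy (low modes after Grimme, 1 M), above the separated molecules.

That leaves the starting point of the count. A second starting point brings the calculation to a 9.9 kcal/mol barrier at ωB97M-V/def2-TZVP//B3LYP-D3(BJ)/def2-SVP in the gas phase, in electronic energy, above the complex of the two partners. Its counterpart for the free energy is an 11.9 kcal/mol barrier at ωB97M-V/def2-TZVP//B3LYP-D3(BJ)/def2-SVP in the gas phase, in free energy (harmonic, 1 atm), above the complex of the two partners.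

The path ends at the product ring. The step has a -90.5 kcal/mol reaction energy at ωB97M-V/def2-TZVP//B3LYP-D3(BJ)/def2-SVP in the gas phase, in electronic energy, between the minima at the two ends of the path. The calculation also has a -81.8 kcal/mol reaction energy at B3LYP-D3(BJ)/def2-SVP in the gas phase, in electronic energy, between the minima at the two ends of the path.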